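The forecaster saw only the structures, the bonds that change, the level and the medium; it saw no number of the calculation. The reaction as drawn is `C[CH:3]([OH:2])[N:7](O)[C:9](=O)O>>C/[CH:3]=[N:7]/O.O=[C:9](O)[OH:2]`.

Read it the way you would read any scheme on a whiteboard. On the left, C3 carries a methyl group, the hydroxyl oxygen O2 and the nitrogen N7. N7 in turn carries a hydroxyl of its own and the carboxyl carbon C9, which has two further oxygens. On the right stand two molecules: one with a carbon-nitrogen double bond and the hydroxyl still on nitrogen, the other with C9 now bearing three oxygens. So O2 has to travel from one carbon to the other. C9-O2 forms, N7-C9 breaks, C3-O2 breaks, and C3-N7 rises to a double bond. The reacting atoms O2, C3, N7 and C9 form a ring of four atoms at the transition state.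

The forecaster reasoned that a shift across four atoms would be an unfavourable arrangement with poor orbital overlap, so the barrier should be high. The forecaster thought the groups should soften this somewhat. The hydroxyl on N7 should help the nitrogen push electrons into the forming double bond as O2 departs. The forecaster judged that C9 would accept the incoming O2 readily and, mistakenly, that N7-C9 would be a weak bond; it is an amide-type bond, strengthened by conjugation of the nitrogen lone pair with the carbonyl. The methyl on C3 should add a little stabilisation. The forecaster concluded that these groups would bring the barrier down somewhat from what the four-atom ring alone would demand.

For the geometry, the forecaster pictured a fairly even four-centre arrangement. O2 would have to bridge both carbons at once, so C3-O2 and C9-O2 should be stretched to about the same distance, each beyond a normal single bond. The forecaster reasoned that breaking and forming would be coupled and about equally advanced, and that N7-C9 would be only partly stretched at that point, so the transition state should sit roughly midway along the path.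

Now to the calculation, which locates a saddle point with a single imaginary frequency of 575i cm-1. The height of the climb comes next, and here barriers are counted from the minimum at the reactant end of the path; unless something else is named they are given in electronic energy, in the gas phase, at ωB97M-V/def2-TZVP//B3LYP-D3(BJ)/def2-SVP. In the calculation, with the saddle point and the minima on both sides kept as optimised at B3LYP-D3(BJ)/def2-SVP, the barrier in electronic energy above the minimum at the reactant end of the path in the gas phase comes to 56.6 kcal/mol at B3LYP-D3(BJ)/def2-SVP, 60.5 kcal/mol at M06-2X/def2-TZVP and 56.8 kcal/mol at ωB97M-V/def2-TZVP. The blind forecast of 40.0 kcal/mol for the barrier in electronic energy above the minimum at the reactant end of the path at ωB97M-V/def2-TZVP//B3LYP-D3(BJ)/def2-SVP in the gas phase was 16.8 kcal/mol too low. Across the whole step the calculation reports a reaction energy of -10.6 kcal/mol in electronic energy between the minima at the two ends of the path at ωB97M-V/def2-TZVP//B3LYP-D3(BJ)/def2-SVP in the gas phase.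

Next come the lengths, starting at O2. The breaking bond to C3 shows C3-O2 at 1.40 Å at the reactant end of the path and C3-O2 at 1.93 Å at the transition state. The forecast of 1.95 Å for C3-O2 was 0.02 Å too long, which counts as a hit. The path finishes with C9-O2 at 1.33 Å at the product end of the path, and the saddle point carries C9-O2 at 1.66 Å at the transition state. The forecast of 1.95 Å for C9-O2 was 0.29 Å too long. For N7 and the carboxyl carbon the optimised structures have N7-C9 at 1.36 Å at the reactant end of the path and N7-C9 at 1.59 Å at the transition state.

For the bonding itself, the bond orders are of Wiberg's kind, in the IAO basis and the charges are IAO charges, at B3LYP-D3(BJ)/def2-SVP. The saddle point has a bond order of 0.58 for C9-O2 at the transition state, a bond order of 0.40 for C3-O2 and a bond order of 0.71 for N7-C9. Alongside these stands a bond order of 1.33 for C3-N7. At the transition state, N7-C9 is less advanced than C3-O2. C3-O2 has covered 60% of the way to its product bond order at the transition state, while C9-O2 has covered 52% of the way to its product bond order, and N7-C9 has covered 40% of the way to its product bond order. Turning to the motion over the saddle point, C3-O2 makes up 58% of the stretching of the three forming and breaking bonds in the imaginary mode, C9-O2 makes up 31% of the stretching of the three forming and breaking bonds in the imaginary mode and N7-C9 makes up 11% of the stretching of the three forming and breaking bonds in the imaginary mode. Along the path C3-O2 and C9-O2 change together, and along the path the bonds change in one stage. The three forming and breaking bonds have made 51% of their change in bond order on average at the transition state. On the position of the saddle point along the path, the blind forecast that the transition state would be central holds: the transition state is central.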